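I start from the drawing and from nothing else. Here is the step as drawn: `O=[N+]([O-])c1ccc([S@:5](=O)[O:8][CH2:6][C:3]#[CH:7])cc1>>O=[N+]([O-])c1ccc([S@@:5](=O)([CH:7]=[C:3]=[CH2:6])=[O:8])cc1`.

Left side first. S5 is a sulfur with three neighbours: the benzene ring, a doubly bonded oxygen and O8. The benzene ring carries a nitro group opposite S5. O8 is singly bonded to S5 and leads on to the methylene carbon C6. C6 sits on C3, and C3 is triply bonded to C7, the terminal carbon with its one hydrogen.

Now the right side. S5 keeps the ring and its doubly bonded oxygen. C7 now sits on S5. O8 is drawn as a second doubly bonded oxygen on S5. C7, C3 and C6 form a chain with two double bonds, and C6 is a methylene end.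

I do the bookkeeping and commit to it. C7-S5 forms. C6-O8 breaks. C7-C3 drops to a double bond. C3-C6 rises to a double bond. O8-S5 rises to a double bond. S5, O8, C6, C3 and C7 are the atoms I watch.

I can name the step now. The step drawn here, read from left to right, is a [2,3] rearrangement of a propargyl sulfinate to an allenyl sulfone.

Next I follow it along the path. I fix my ground for the energies. Energies are given in electronic energy at B3LYP-D3(BJ)/def2-SVP in the gas phase, unless something else is named, and a barrier is counted from the minimum at the reactant end of the path. By bond order is meant the Wiberg bond order in the IAO basis, by charge the IAO charge.

I look at two pairs of atoms, C7 with S5 and C6 with O8. 1% into the stretch of the path in which the bonds change, the electronic energy at B3LYP-D3(BJ)/def2-SVP in the gas phase stands at 18.8 kcal/mol above the minimum at the reactant end of the path; C7-S5 is 2.61 Å long (bond order 0.06), C6-O8 is 1.46 Å long (0.91).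

Where does the transition state lie? The transition state comes at 48% of the stretch of the path in which the bonds change.

How high does the path stand there? The climb comes out as a barrier of 33.2 kcal/mol in electronic energy above the minimum at the reactant end of the path at B3LYP-D3(BJ)/def2-SVP in the gas phase. Right beside it I put a barrier of 28.5 kcal/mol in electronic energy above the minimum at the reactant end of the path at ωB97M-V/def2-TZVP//B3LYP-D3(BJ)/def2-SVP in the gas phase.

How far have the two bonds come on average? The two forming and breaking bonds have made 53% of their change in bond order at the transition state, on average: by that measure (under 40% early, over 60% late) it is central; where it lies on the way, in per cent of the stretch, is another measure.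

Which of C7-S5 and C6-O8 has come further there? C7-S5 is further along than C6-O8 at the transition state.

I go back to C7-S5 and C6-O8 once more. 50% into the stretch of the path in which the bonds change, the electronic energy at B3LYP-D3(BJ)/def2-SVP in the gas phase stands at 33.2 kcal/mol above the minimum at the reactant end of the path; C7-S5 is 1.92 Å long (bond order 0.64), C6-O8 is 1.59 Å long (0.71).

At 50% of that stretch the path is not yet at its end: the energy there lies 34.6 kcal/mol above the minimum at the product end of the path. The calculation gives a reaction energy of -1.4 kcal/mol in electronic energy between the minima at the two ends of the path at B3LYP-D3(BJ)/def2-SVP in the gas phase.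

Do the two bonds change together or one after the other? Along the path C7-S5 changes before C6-O8.

At what point of the stretch does each bond reach half of its change? C7-S5 reaches half of its change at 32% of the stretch of the path in which the bonds change, and C6-O8 reaches half of its change at 63% of that stretch. Oxidised sulfur needs a larger basis than def2-SVP. This step's reaction energy is better taken from ωB97M-V/def2-TZVP, which on the same geometries gives -13.8 kcal/mol.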